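Look at the two molecules before you think about anything else. The diene is `C1CC1[C:1]([CH:9]=[CH2:6])=[CH2:2]`. Its chain of four carbons runs C2, C1, C9, C6. C2 and C6 are the two methylene ends, C9 carries one hydrogen, and C1, an inner carbon of the chain, carries a cyclopropyl ring. So the one substituent of the diene sits on a reacting atom, though not on an end. The partner is `O=C1OC(=O)[CH:3]=[CH:4]1`, a cyclic anhydride with a ring of five atoms. Its double bond joins C3 and C4, each of these two carbons is bonded to a carbonyl group, and the ring oxygen links the two carbonyl groups.

What has to happen? C6-C4 and C2-C3 form, two new bonds in the same step. C9-C1 rises to a double bond, and C6-C9, C1-C2 and C4-C3 each drop to a single bond. Written out, the change is `C1CC1[C:1]([CH:9]=[CH2:6])=[CH2:2].O=C1OC(=O)[CH:3]=[CH:4]1>>O=C1OC(=O)[C@H:3]2[CH2:2][C:1](C3CC3)=[CH:9][CH2:6][C@@H:4]12`.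

So where is the fork? Both paths change exactly these bonds, and on each of them the reacting atoms form a ring of six atoms at the transition state. You tell the paths apart by name: one goes endo to `O=C1OC(=O)[C@@H]2CC=C(C3CC3)C[C@H]12`, the other exo to `O=C1OC(=O)[C@@H]2CC(C3CC3)=CC[C@H]12`. These two products are mirror images, and the hand drawn is arbitrary: each path gives both enantiomers.

What would you say from the structures alone? The forecaster reasoned that the cyclopropyl ring would stay far from the anhydride in either approach. It judged that the anhydride alone would decide between endo and exo. The forecaster pictured the anhydride tucked under the diene on the endo path, with the carbonyl carbons close above the forming double bond between C1 and C9. That overlap should be attractive and should stabilise the endo transition state. On the exo path that overlap would be lost, and the relief gained in return should be small. The forecaster expected that the endo path would have the lower barrier, and it guessed a size for the gap between the two.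

The level is ωB97M-V/def2-TZVP//B3LYP-D3(BJ)/def2-SVP in the gas phase and the energies are given in electronic energy, unless something else is named; a barrier is counted from the separated molecules. The blind forecast that the endo path would have the lower barrier holds: the barrier in electronic energy above the separated molecules at ωB97M-V/def2-TZVP//B3LYP-D3(BJ)/def2-SVP in the gas phase on the endo path, 10.3 kcal/mol, is lower than that on the exo path, 13.5 kcal/mol. On the size of the gap, the blind forecast of 2.0 kcal/mol for the gap by which the endo path would lie below the other, both barriers taken in electronic energy above the separated molecules at ωB97M-V/def2-TZVP//B3LYP-D3(BJ)/def2-SVP in the gas phase, came out 1.2 kcal/mol too small, which counts as a hit.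

Now follow each path to its saddle point. Take the endo path: how do the two new bonds compare there? C6-C4 at the endo transition state, 2.32 Å, is longer than C2-C3, 2.20 Å. The exo path comes next, with the same two bonds in view. C2-C3 at the exo transition state, 2.22 Å, is shorter than C6-C4, 2.35 Å.

How far have the bonds come at these points? By bond order is meant the Wiberg bond order in the IAO basis, at B3LYP-D3(BJ)/def2-SVP. Side by side, the two paths are about the same in the C2-C3 distance, the share of its change in bond order that C6-C4 has made and the share of its change in bond order that C2-C3 has made, all at the transition state. And where do the transition states stand along the way from the molecules to the ring? The transition state is early in both paths.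

Now bring the two barriers together from their common zero. The endo path is favoured over the exo path, of the paths computed: the barrier in electronic energy above the separated molecules at ωB97M-V/def2-TZVP//B3LYP-D3(BJ)/def2-SVP in the gas phase of the endo path lies 3.2 kcal/mol below that of the exo path.

What about the far side of the barrier, the two products? The reaction energy in electronic energy between the separate, relaxed molecules of the two sides at ωB97M-V/def2-TZVP//B3LYP-D3(BJ)/def2-SVP in the gas phase on the exo path, -49.8 kcal/mol, and that on the endo path, -49.8 kcal/mol, are about the same.

Last, what does the method behind the geometries give for the same two barriers? The barrier in electronic energy above the separated molecules at B3LYP-D3(BJ)/def2-SVP in the gas phase on the endo path, 2.5 kcal/mol, is lower than that on the exo path, 6.4 kcal/mol.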